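`O=[C:9]=[CH:8]F.O=[C:2]=[CH:5]Br`

Look for C8-C2 and C9-C5 in this reaction, and ask on which side you find them: `O=[C:9]=[CH:8]F.O=[C:2]=[CH:5]Br>>O=[C:9]1[C@@H:8](F)[C:2](=O)[C@H:5]1Br`. The step drawn here, read from left to right, is a [2+2] cycloaddition of two ketenes to a cyclobutane-1,3-dione. On the left you have two separate molecules. One is the ketene `O=[C:9]=[CH:8]F`, with its carbonyl carbon C9 double-bonded to C8 and fluorine on C8. The other is the ketene `O=[C:2]=[CH:5]Br`, with its carbonyl carbon C2 double-bonded to C5 and bromine on C5. What is new on the right, in `O=[C:9]1[C@@H:8](F)[C:2](=O)[C@H:5]1Br`? Two bonds form: C8-C2 joins the fluorine-bearing carbon of one ketene to the carbonyl carbon of the other, and C9-C5 joins the bromine-bearing carbon to the remaining carbonyl carbon. And what is gone? No bond breaks outright, but C8-C9 drops to a single bond, and C5-C2 drops to a single bond. The product has a four-membered ring. C8 and C5 are drawn as stereocentres, each with a defined configuration. The class is one in which two molecules become one; energies, geometries and harmonic frequencies alike come from B3LYP-D3(BJ)/def2-SVP, gas phase; each reaction energy is the difference between the separate, relaxed molecules of the two sides: what the product side has, less what the reactant side has. In electronic energy the reaction energy is -36.8 kcal/mol, with zero-point energy -33.2 kcal/mol: this step's correction comes to +3.6 kcal/mol. The correction is a change in zero-point energy, the energy that every vibration keeps even at absolute zero: two molecules end as one, so free motion has turned into further vibrations, and the product side holds more zero-point energy. Taking every class together, over 22,029 computed steps in which two molecules become one, none larger than 28 non-hydrogen atoms, the median of the corrections is +4.5 kcal/mol and four in five fall between +3.4 kcal/mol and +5.6 kcal/mol; where no class is known, add 4.5 kcal/mol to the electronic reaction energy and keep a margin of 1.1 kcal/mol. That margin comes from the classes counted, most of them cycloadditions, and holds less often outside them. In this one class 52 steps are counted: median correction +3.4 kcal/mol, four fifths of them between +3.2 kcal/mol and +3.7 kcal/mol; this step lies inside that range. The reaction energy with zero-point energy of a further step of this class is estimated by its electronic reaction energy plus 3.4 kcal/mol, the margin being 0.3 kcal/mol, as far as that range reaches from the median; such a margin covers the correction alone and says nothing of how accurate either reaction energy is. Here the rule by the count of molecules yields -32.3 kcal/mol and the calculation -33.2 kcal/mol: a gap of 0.9 kcal/mol, inside that rule's margin of 1.1 kcal/mol. With the class known, -36.8 kcal/mol plus 3.4 kcal/mol comes to -33.4 kcal/mol, which leaves 0.2 kcal/mol to the computed -33.2 kcal/mol, inside the class's margin of 0.3 kcal/mol; the nearer estimate is the class's.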